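`O[C@@H]1[C@H](O[C@@](c2n3c(c(nc[n:8]3)N)cc2)([C@@H]1O)C(C)=O)CO.C=C[CH2:4][Br:5]`

How much does it cost to join N8 to C4 and part C4 from Br5? The reaction as drawn is `O[C@@H]1[C@H](O[C@@](c2n3c(c(nc[n:8]3)N)cc2)([C@@H]1O)C(C)=O)CO.C=C[CH2:4][Br:5]>>c1cc(n2[n+:8](cnc(N)c12)[CH2:4]C=C)[C@]1([C@H](O)[C@H](O)[C@H](O1)CO)C(=O)C.[Br-:5]`. In kind, the step is an SN2 attack on an alkyl halide by the ring nitrogen of a pyridine-type ring.

Begin with what the drawing fixes. One bond forms, N8-C4, and one breaks, C4-Br5. In the substrate, N8 is a ring atom that carries no substituent; its two neighbours are the nitrogen at the ring fusion and a ring carbon bearing one hydrogen. The amino group stands on the same six-membered ring. The five-membered ring of the bicycle bears a sugar-like ring on the carbon next to the fusion nitrogen, and that oxygen ring carries an acetyl group, a hydroxymethyl group and two hydroxyl groups. In the allyl bromide, C4 is a methylene carbon with Br5 on one side and the vinyl group on the other. In the product, N8 carries the allyl group and a formal positive charge, and bromide stands apart as an anion.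

Three things remain open. What do the reacting atoms look like at the saddle point? How much of each bond is present there? Which partner gives electrons? To answer the last two, note that Wiberg bond orders and charges were taken from GFN2-xTB.

Take the geometry. The computed saddle point shows lengths of 1.86 Å for N8-C4 and 2.65 Å for C4-Br5 at the transition state, with an angle N8-C4-Br5 of 168° in the transition structure. For comparison, the computation finds C4-Br5 measuring 1.96 Å at the reactant end of the path and N8-C4 at 1.48 Å at the path's product end.

What do the bond orders say? The same structure carries an N8-C4 bond order of 0.45 at the saddle and a C4-Br5 bond order of 0.35.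

And the electrons? The substrate has given up charge at the saddle point, and the allyl bromide has taken up charge at the transition state.

That leaves the cost. Both geometries and energies come from a neural network potential, OrbMol v2. Barriers count from the isolated molecules, in gas-phase free energy (Grimme's treatment of low modes, 298 K, 1 atm), unless noted. For this step the computation finds a 50.2 kcal/mol barrier. The path began from a single starting conformer. The potential mimics ωB97M-V with def2-TZVPD.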